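`CC(=O)[C:3]#[N+:2][N-:8]C.C[C@@H](C(F)(F)F)[CH:7]=[O:9]`

The bonds we have to make are C3-O9 and N8-C7, and we write the whole change on the board: `CC(=O)[C:3]#[N+:2][N-:8]C.C[C@@H](C(F)(F)F)[CH:7]=[O:9]>>CC(=O)[C:3]1=[N:2][N:8](C)[C@@H:7]([C@@H](C)C(F)(F)F)[O:9]1`. The step drawn here, read from left to right, is a 1,3-dipolar cycloaddition of a nitrile imine to a carbonyl group. Partner A is `C[N-:8][N+:2]#[C:3]C(C)=O`, which bears N2, C3 and N8, and partner B is `C[C@H]([CH:7]=[O:9])C(F)(F)F`, which bears C7 and O9. An acetyl group sits on C3 and a methyl group on N8, while C7 carries a hydrogen and a carbon bearing a methyl group and a trifluoromethyl group. In the drawing nothing breaks outright, yet C3-N2 goes from a triple bond to a double bond and O9-C7 drops to a single bond. The product carries a five-membered ring.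

How close do the two partners come at the saddle point? The optimised structure has 2.11 Å for C3-O9 and 2.10 Å for N8-C7 at the transition state. How far has each new bond come? We count that in bond orders, and the bond orders are of Wiberg's kind, in the IAO basis and the charges are IAO charges, at B3LYP-D3(BJ)/def2-SVP. The transition state has C3-O9 with a bond order of 0.23 at the transition state and N8-C7 with a bond order of 0.34. Across the pair, the two forming bonds have made 28% of their change in bond order on average. What of C3-N2 and O9-C7 at that point? The same structure has C3-N2 with a bond order of 2.05 and O9-C7 with a bond order of 1.59. Where does this place us between reactants and product? The transition state is early, and the path runs in one stage.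

Which partner gives electrons to the other? In the optimised structure, partner A has given up 0.17 e of charge at the transition state. Turning to the frontier orbitals, the gap from the HOMO of partner B to the LUMO of partner A at B3LYP-D3(BJ)/def2-SVP, 6.0 eV, is larger than the gap from the HOMO of partner A to the LUMO of partner B at B3LYP-D3(BJ)/def2-SVP, 5.2 eV.

What does it cost to bend each partner into shape? From here on we talk energies. Energies are given in electronic energy at ωB97M-V/def2-TZVP//B3LYP-D3(BJ)/def2-SVP in the gas phase, unless something else is named, and a barrier is counted from the separated molecules. In the calculation, the electronic distortion energy of partner B at B3LYP-D3(BJ)/def2-SVP in the gas phase, 8.0 kcal/mol, is smaller than that of partner A, 16.3 kcal/mol. Opposite that cost stands an electronic interaction energy of -26.8 kcal/mol between the two distorted partners at the transition state at B3LYP-D3(BJ)/def2-SVP in the gas phase.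

How high is the climb from the separated partners? The calculation gives a barrier in electronic energy above the separated molecules at ωB97M-V/def2-TZVP//B3LYP-D3(BJ)/def2-SVP in the gas phase that comes to 2.9 kcal/mol. And where does the step end? It ends with a -58.4 kcal/mol reaction energy in electronic energy between the separate, relaxed molecules of the two sides at ωB97M-V/def2-TZVP//B3LYP-D3(BJ)/def2-SVP in the gas phase.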